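The forecaster saw the structures, the bonds that change, the level, the medium and what was asked; it saw no number of the calculation. The step is `O=C1CC[N+:7](=[CH2:1])[N-:4]1.C/[CH:5]=[CH:2]\C=O>>C[C@H:5]1[CH2:1][N:7]2CCC(=O)[N:4]2[C@H:2]1C=O`. The step drawn here, read from left to right, is a 1,3-dipolar cycloaddition of an azomethine imine to an alkene. Partner A is `[CH2:1]=[N+:7]1CCC(=O)[N-:4]1`, which bears C1, N4 and N7, and partner B is `C/[CH:5]=[CH:2]\C=O`, which bears C2 and C5. Partner A has a five-membered ring that holds a carbonyl group. N7 and N4 are neighbours in that ring, C1 is a methylene end on N7, and the carbonyl carbon is bonded to N4. Partner B is an alkene with a methyl group on C5 and a formyl group on C2. Two bonds form, C1-C5 and N4-C2. C1-N7 drops to a single bond, and C5-C2 drops to a single bond. The product holds two fused five-membered rings.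

The forecaster reasoned that C1 would be the electrophilic iminium end of the dipole and N4 its nucleophilic end. The forecaster reasoned that the formyl group would polarize the alkene and leave C5 electron poor and C2 electron rich. It concluded that pairing C1 with C5 and N4 with C2 would not be the orbital-matched arrangement, and it judged the barrier from that mismatch. It expected the complex of the two partners to gain some stabilisation from contacts between dipole and carbonyl group. The forecaster expected C1-C5 to be the shorter bond at the transition state, since C1 would be the most reactive terminus and C5 the most electrophilic alkene carbon. It expected N4-C2 to lag, since that bond would join two more electron-rich centres and, it mistakenly supposed, have a longer equilibrium distance; a C-N single bond is in fact shorter than a C-C single bond. The forecaster pictured both bonds as stretched but engaged, and it concluded that the transition state would be central.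

The height of the climb comes first. What follows is electronic energy at PBE0-D3(BJ)/def2-TZVP on geometries from B3LYP-D3(BJ)/def2-SVP in the gas phase, with each barrier counted from the complex of the two partners, wherever nothing else is named. The calculation gives a 10.5 kcal/mol barrier above the complex of the two partners, in electronic energy at PBE0-D3(BJ)/def2-TZVP//B3LYP-D3(BJ)/def2-SVP in the gas phase. The blind forecast of 14.0 kcal/mol for the barrier in electronic energy above the complex of the two partners at PBE0-D3(BJ)/def2-TZVP//B3LYP-D3(BJ)/def2-SVP in the gas phase came out 3.5 kcal/mol too high. Beyond the saddle point lies the product, with a reaction energy that comes to -32.7 kcal/mol between the minima at the two ends of the path, in electronic energy at PBE0-D3(BJ)/def2-TZVP//B3LYP-D3(BJ)/def2-SVP in the gas phase. As for the route, the path runs in two stages through a single transition state, with no minimum between them. The distortion of the partners is the next item: the electronic distortion energy of partner A at B3LYP-D3(BJ)/def2-SVP in the gas phase, 11.7 kcal/mol, and that of partner B, 11.6 kcal/mol, are about the same. Their contact at that geometry brings an electronic interaction energy of -23.7 kcal/mol between the two distorted partners at the transition state at B3LYP-D3(BJ)/def2-SVP in the gas phase.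

Now the geometry of the saddle point. The optimised structure has a C1-C5 distance of 1.99 Å at the transition state. The forecast of 2.20 Å for C1-C5 came out 0.21 Å too long. At the nitrogen end of the new ring, the computed structure shows an N4-C2 distance of 2.55 Å. The forecast of 2.40 Å for N4-C2 came out 0.15 Å too short, which counts as a hit. For comparison, the path ends with a C1-C5 distance of 1.54 Å at the product end of the path and an N4-C2 distance of 1.44 Å.

How far have the bonds come? The charges are IAO charges and the bond orders are of Wiberg's kind, in the IAO basis, at B3LYP-D3(BJ)/def2-SVP. The two bonds drawn double in the partners show a C1-N7 bond order of 1.28 at the transition state and a C5-C2 bond order of 1.38. Of the new bonds, C1-C5 has covered 51% of the way to its product bond order, and N4-C2 has covered 18% of the way to its product bond order. The two forming bonds have made 34% of their change in bond order on average. The blind forecast that the transition state would be central does not hold: the transition state is early.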